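`COC(=O)C[C:1]#[N+:8][S-:6].CS[CH:3]=[CH2:4]>>COC(=O)C[C:1]1=[N:8][S:6][CH2:4][C@@H:3]1SC`

`COC(=O)C[C:1]#[N+:8][S-:6].C=CC[CH:3]=[CH2:4]>>C=CC[C@@H:3]1[C:1](CC(=O)OC)=[N:8][S:6][CH2:4]1`

The two reactions drawn here belong to one class: read from left to right, each is a 1,3-dipolar cycloaddition of a nitrile sulfide to an alkene.

The single change between the two structures is the group on C3 of the alkene: the methylthio member carries a methylthio group there, a sulfur atom bonded to C3 and to a methyl group, and the allyl member carries an allyl group, a methylene linked to C3 and ending in a carbon-carbon double bond of its own. This group stands on an atom that gains a bond. The other alkene carbon, C4, is a bare methylene end in both members. The nitrile sulfide is the same molecule in both: C1 is triply bonded to N8, which bears a formal positive charge and is bonded to S6, which bears a formal negative charge; C1 also carries a methylene linked to a methyl ester group. In both reactions C1-C3 and S6-C4 form, and no bond breaks outright. C3-C4 drops to a single bond, and C1-N8, drawn triple in the nitrile sulfide, stands double in the product. Each product holds a five-membered ring. Around it run S6, N8, C1, C3 and C4. The allyl group's own double bond stands unchanged in the allyl member's product.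

The geometries come from the gas phase for both media; at 1.0 kcal/mol or less a gap counts as too close to call; a barrier means, for both members, the height above the separated molecules; the barriers are told in electronic energy, all of them at B3LYP-D3(BJ)/def2-SVP.

In the gas phase, the methylthio member has a barrier of 3.4 kcal/mol and the allyl member one of 2.8 kcal/mol; with 0.6 kcal/mol between the two, the barriers are too close to call.

In a conductor-like polarizable continuum model of acetonitrile one finds a barrier of 7.9 kcal/mol for the methylthio member and of 6.6 kcal/mol for the allyl member; the allyl member's is the lower by 1.3 kcal/mol.

With the change of medium the methylthio member's barrier moves by +4.5 kcal/mol and the allyl member's by +3.8 kcal/mol; the gap, the allyl member's barrier less the methylthio member's, goes from -0.6 kcal/mol to -1.3 kcal/mol: a move of 0.7 kcal/mol.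

Over 522 counted pairs, made of 364 reactions of this class, the same change of medium moves a barrier by 2.9 kcal/mol in the median and a pair's gap by 0.6 kcal/mol, sizes without sign; eight of ten gaps move by 1.2 kcal/mol or less; of the 284 pairs whose gap is called in the gas phase, the order is kept in the conductor-like model of acetonitrile by 235, turned round by 1 and too close to call for 48; this pair is one of those counted.

Where a further pair of the class comes in, the gap in the gas phase stands for the gap in the conductor-like model of acetonitrile, give or take 1.2 kcal/mol in eight cases of ten; the barriers themselves move at least twice as far: 2.9 kcal/mol in the median against 0.6 kcal/mol; these numbers are on the change of medium alone, not on how true the continuum model is.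

Here the gap moves by 0.7 kcal/mol and so lies within the 1.2 kcal/mol that eight of ten keep; in the gas phase the two are too close to call; in the conductor-like model of acetonitrile the allyl member has the lower barrier.

How often such an estimate holds was counted on some computed cases of the class; for further cases it may hold less often.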